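`C1N[C@H:7]1[C@H:5]1C[NH:1]1`

A: Two bonds carry this step. C7-N1 forms and C7-C5 breaks. The whole change is `C1N[C@H:7]1[C@H:5]1C[NH:1]1>>C1N[C@H:7]1[NH+:1]1C[CH-:5]1`.

B: Read me the reactant as drawn.

A: In `C1N[C@H:7]1[C@H:5]1C[NH:1]1` there are two three-membered rings, each with one nitrogen. C7 belongs to one ring, C5 and N1 to the other, and C7-C5 is the link between the rings. N1 is bonded to C5 and bears a hydrogen.

B: So C7 leaves C5 and lands on the neighbouring atom N1.

A: Yes. C7, C5 and N1 are the reacting atoms, and at the saddle point they form a ring of three atoms. In the product `C1N[C@H:7]1[NH+:1]1C[CH-:5]1` both small rings are still there, now joined through nitrogen.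

B: And the formal charges?

A: N1 keeps its hydrogen and has four bonds, so it is drawn with a positive charge. C5 is drawn with a negative charge. The reactant as drawn has no formal charges.

B: Then two things are open. How high is the barrier for this shift, and where does the product lie against the reactant? Before any energy, say how you count.

A: The convention is this: barriers are counted from the minimum at the reactant end of the path; unless something else is named they are given in electronic energy, in the gas phase, at B3LYP-D3(BJ)/def2-SVP.

B: Start with the level of the geometry.

A: For the climb the calculation gives a 106.1 kcal/mol barrier in electronic energy above the minimum at the reactant end of the path at B3LYP-D3(BJ)/def2-SVP in the gas phase. For the other question it gives a reaction energy of 62.0 kcal/mol in electronic energy between the minima at the two ends of the path at B3LYP-D3(BJ)/def2-SVP in the gas phase.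

B: How does the number move when the level changes? Keep the functional and the basis set, and take away the dispersion term.

A: That single-point calculation gives a 106.2 kcal/mol barrier in electronic energy above the minimum at the reactant end of the path at B3LYP/def2-SVP//B3LYP-D3(BJ)/def2-SVP in the gas phase. Against the geometry's own level, going from B3LYP-D3(BJ)/def2-SVP to B3LYP/def2-SVP//B3LYP-D3(BJ)/def2-SVP, in electronic energy in the gas phase, moves the barrier, counted from the minimum at the reactant end of the path, by 0.1 kcal/mol, which counts as about the same.

B: The reaction energy there?

A: The calculation gives a reaction energy of 61.9 kcal/mol in electronic energy between the minima at the two ends of the path at B3LYP/def2-SVP//B3LYP-D3(BJ)/def2-SVP in the gas phase.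

B: Now the other functional with the other basis set.

A: There the calculation gives a 107.1 kcal/mol barrier in electronic energy above the minimum at the reactant end of the path at M06-2X/def2-TZVP//B3LYP-D3(BJ)/def2-SVP in the gas phase, along with a reaction energy of 61.2 kcal/mol in electronic energy between the minima at the two ends of the path at M06-2X/def2-TZVP//B3LYP-D3(BJ)/def2-SVP in the gas phase.

B: And the shift of the barrier?

A: By the calculation, going from B3LYP-D3(BJ)/def2-SVP to M06-2X/def2-TZVP//B3LYP-D3(BJ)/def2-SVP, in electronic energy in the gas phase, raises the barrier, counted from the minimum at the reactant end of the path, by 1.1 kcal/mol.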